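`CC[N@@H+:3]([O-:8])[C:9](N)=O`

An ethyl group and a carbamoyl group sit on N3 in the step as drawn, and the same nitrogen also bears one hydrogen and the oxygen O8: `CC[N@@H+:3]([O-:8])[C:9](N)=O>>CC[NH:3][O:8][C:9](N)=O`. In this step a carbon-oxygen bond forms and a carbon-nitrogen bond breaks; the steps of its class, steps that start from one molecule, taken from a public data set and computed anew, all share this pattern of bonds between the same elements. The sorting looks at the changing bonds and at which of them share an atom, at nothing beyond in the molecule; the members hold up to 10 non-hydrogen atoms. The reactant is a single molecule with no net charge, and it holds two formal charges on neighbouring atoms: N3 carries the positive charge, and O8, bonded to N3 alone, carries the negative one. With four different substituents, N3 is a stereocentre, and the drawing fixes its configuration. The carbamoyl group is attached through its carbonyl carbon, C9, which also bears a doubly bonded oxygen and an amino group. O8 and C9 are both neighbours of N3, and the reactant has no bond between them. The atoms N3, O8 and C9 are the reacting atoms. One bond forms and one breaks: C9-O8 forms and N3-C9 breaks, and the carbamoyl group passes from nitrogen to the neighbouring oxygen. New in the product is the C9-O8 bond. O8 is now a neutral oxygen between N3 and C9, and N3 is a neutral nitrogen bearing the ethyl group, one hydrogen and O8. Measured from the minimum at the reactant end of the path, the two barriers share one level, B3LYP-D3(BJ)/def2-SVP in the gas phase, which also gave geometries and harmonic frequencies; in this class one molecule passes through the saddle point. At absolute zero the vibrations still hold energy, the zero-point energy; its change up to the saddle point corrects the electronic barrier. This step's barrier goes from 20.5 kcal/mol in electronic energy to 19.9 kcal/mol with zero-point energy: by -0.6 kcal/mol. 137 of this class's steps give a median correction of -2.1 kcal/mol; their middle four fifths span -2.7 kcal/mol to -0.9 kcal/mol; the step told here lies over that range. The rule to carry over: electronic barrier less 2.1 kcal/mol gives the barrier with zero-point energy, within 1.2 kcal/mol for at least four in five counted steps. Applied here the rule yields 18.4 kcal/mol, the calculation 19.9 kcal/mol; that leaves 1.5 kcal/mol, which is outside the margin.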